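The forecaster thought at once of a four-membered ring paid for with separated charges. The open compound `[H]/N=C([N:1]=C)\[C:8](C)=[CH:9]/C` has an imine nitrogen, N1, that carries a methylene group, and an alkene, C8-C9, with a methyl group on each carbon. In the product `[H]/N=C1/[N+:1](=C)[C@@H:9](C)[C-:8]1C` the bond C9-N1 forms, and the ring consists of N1, the amidine carbon, C8 and C9. As drawn, N1 ends with a formal positive charge and keeps its double bond to the methylene group, while C8 ends with a formal negative charge. The drawing shows C8-C9 as a single bond in the ring.

The forecaster reasoned that the small ring and the two opposite charges, with nothing around the molecule to stabilise them, should put the product high above the starting compound. It reasoned that the conjugation of the open chain would be given up on closing. The forecaster argued that such a climb should bring a transition state that looks like the product. The forecaster concluded that the new carbon-nitrogen bond should already be rather short at the saddle point. It expected the barrier to exceed the reaction energy only slightly, and it expected a demanding thermal process.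

Now to the geometry of the ring closure. In the calculation the path has a single stage. The saddle point shows a C9-N1 distance of 1.87 Å at the transition state, and the closed ring then has a C9-N1 distance of 1.49 Å at the product end of the path. For what comes next, bond orders are Wiberg bond orders in the IAO basis and charges are IAO charges, at B3LYP-D3(BJ)/def2-SVP. The calculation gives a C9-N1 bond order of 0.54 at the transition state beside a C8-C9 bond order of 1.25. By this count C9-N1 stands at 58% of its change in bond order. The charges on the two atoms that join can be read at both places. The open compound carries a charge of -0.25 e on N1 at the reactant end of the path and a charge of -0.10 e on C9. The calculation then gives a charge of -0.11 e on N1 at the transition state and a charge of 0.04 e on C9.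

What does the closure cost? A word on the convention: barriers are counted from the minimum at the reactant end of the path; unless something else is named they are given in electronic energy, in the gas phase, at ωB97M-V/def2-TZVP//B3LYP-D3(BJ)/def2-SVP. The calculation gives a reaction energy of 36.8 kcal/mol in electronic energy between the minima at the two ends of the path at ωB97M-V/def2-TZVP//B3LYP-D3(BJ)/def2-SVP in the gas phase. For the climb to the saddle point it gives a 53.1 kcal/mol barrier in electronic energy above the minimum at the reactant end of the path at ωB97M-V/def2-TZVP//B3LYP-D3(BJ)/def2-SVP in the gas phase. At this level the barrier exceeds the reaction energy by more than the forecaster expected. How do other functionals see this point? According to the calculation, the same saddle point gives a barrier in electronic energy above the minimum at the reactant end of the path in the gas phase of 49.1 kcal/mol at B3LYP-D3(BJ)/def2-SVP, 53.1 kcal/mol at M06-2X/def2-TZVP and 53.1 kcal/mol at ωB97M-V/def2-TZVP.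

The guesses can now be taken one at a time. On the length of the new bond, the blind forecast of 1.90 Å for C9-N1 at the transition state came out 0.03 Å too long, which counts as a hit. On the place of the saddle point along the path, the blind forecast that the transition state would be late does not hold: the saddle point is central. On the height of the climb, the blind forecast of 40.0 kcal/mol for the barrier in electronic energy above the minimum at the reactant end of the path at ωB97M-V/def2-TZVP//B3LYP-D3(BJ)/def2-SVP in the gas phase came out 13.1 kcal/mol too low.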